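How high is the barrier of this step, and how far does that number depend on the level of theory?

Let us start from the drawing: `C[C:5]([O:4][CH2:6][C:1](Cl)=[CH2:3])=[S:8]>>C[C:5](=[O:4])[S:8][CH2:3][C:1](Cl)=[CH2:6]`. On the left, C5 carries a methyl group, a double bond to S8 and a single bond to O4. O4 is bonded to the methylene carbon C6, and C6 is bonded to C1. C1 bears the chlorine and a double bond to the methylene end C3. On the right, S8-C3 forms and O4-C6 breaks. C5-O4 rises to a double bond and S8-C5 drops to a single bond. C6-C1 rises to a double bond and C1-C3 drops to a single bond.

As drawn, from left to right, this step is a concerted [3,3] rearrangement of an O-allylic thiono compound to the S-allylic thiolo compound.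

At the saddle point, the reacting atoms form a ring of six atoms, in a chair shape. That saddle point and the minima on both sides were optimised at B3LYP-D3(BJ)/def2-SVP, and every other level here is a single point on those structures. What barrier does the geometry's own level give? What do the other levels give, and how far does each lie from the first?

What follows is electronic energy at B3LYP-D3(BJ)/def2-SVP in the gas phase wherever nothing else is named, with each barrier counted from the reactant at its lowest located minimum. The calculation arrives at a barrier of 32.1 kcal/mol above the reactant at its lowest located minimum, in electronic energy at B3LYP-D3(BJ)/def2-SVP in the gas phase.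

One single point on these structures brings a barrier of 32.7 kcal/mol above the reactant at its lowest located minimum, in electronic energy at B3LYP/6-31G(d)//B3LYP-D3(BJ)/def2-SVP in the gas phase. The next level of that family brings a barrier of 34.5 kcal/mol above the reactant at its lowest located minimum, in electronic energy at B3LYP/def2-SVP//B3LYP-D3(BJ)/def2-SVP in the gas phase. A second family opens with a barrier of 37.8 kcal/mol above the reactant at its lowest located minimum, in electronic energy at M06-2X/6-31G(d)//B3LYP-D3(BJ)/def2-SVP in the gas phase. Its other basis set comes out at a barrier of 36.5 kcal/mol above the reactant at its lowest located minimum, in electronic energy at M06-2X/6-311+G(d,p)//B3LYP-D3(BJ)/def2-SVP in the gas phase. The last level computed here stands at a barrier of 33.0 kcal/mol above the reactant at its lowest located minimum, in electronic energy at PBE0-D3(BJ)/def2-TZVP//B3LYP-D3(BJ)/def2-SVP in the gas phase.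

Now the whole step from left to right, in the same order. The geometry's own level has a reaction energy between the reactant and the product, each at its lowest located minimum, in electronic energy at B3LYP-D3(BJ)/def2-SVP in the gas phase that comes to -12.6 kcal/mol. The single points begin with a reaction energy between the reactant and the product, each at its lowest located minimum, in electronic energy at B3LYP/6-31G(d)//B3LYP-D3(BJ)/def2-SVP in the gas phase that comes to -10.9 kcal/mol. Next stands a reaction energy between the reactant and the product, each at its lowest located minimum, in electronic energy at B3LYP/def2-SVP//B3LYP-D3(BJ)/def2-SVP in the gas phase that comes to -11.1 kcal/mol. The second family offers a reaction energy between the reactant and the product, each at its lowest located minimum, in electronic energy at M06-2X/6-31G(d)//B3LYP-D3(BJ)/def2-SVP in the gas phase that comes to -10.3 kcal/mol. Its other basis set offers a reaction energy between the reactant and the product, each at its lowest located minimum, in electronic energy at M06-2X/6-311+G(d,p)//B3LYP-D3(BJ)/def2-SVP in the gas phase that comes to -12.4 kcal/mol. The last entry is a reaction energy between the reactant and the product, each at its lowest located minimum, in electronic energy at PBE0-D3(BJ)/def2-TZVP//B3LYP-D3(BJ)/def2-SVP in the gas phase that comes to -14.7 kcal/mol.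

Back to the barrier, and to how far each level lies from the geometry's own. Taking the levels in the order used above, in electronic energy in the gas phase, the change from B3LYP-D3(BJ)/def2-SVP to B3LYP/6-31G(d)//B3LYP-D3(BJ)/def2-SVP moves the barrier, counted from the reactant at its lowest located minimum, by 0.6 kcal/mol, which counts as about the same. For the next one, in electronic energy in the gas phase, the change from B3LYP-D3(BJ)/def2-SVP to B3LYP/def2-SVP//B3LYP-D3(BJ)/def2-SVP raises the barrier, counted from the reactant at its lowest located minimum, by 2.4 kcal/mol. Within the second family, in electronic energy in the gas phase, the change from B3LYP-D3(BJ)/def2-SVP to M06-2X/6-31G(d)//B3LYP-D3(BJ)/def2-SVP raises the barrier, counted from the reactant at its lowest located minimum, by 5.7 kcal/mol. With its other basis set, in electronic energy in the gas phase, the change from B3LYP-D3(BJ)/def2-SVP to M06-2X/6-311+G(d,p)//B3LYP-D3(BJ)/def2-SVP raises the barrier, counted from the reactant at its lowest located minimum, by 4.4 kcal/mol. For the last level, in electronic energy in the gas phase, the change from B3LYP-D3(BJ)/def2-SVP to PBE0-D3(BJ)/def2-TZVP//B3LYP-D3(BJ)/def2-SVP moves the barrier, counted from the reactant at its lowest located minimum, by 0.9 kcal/mol, which counts as about the same.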